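What has to be known about `CC(=O)[CH:9]=[N+:2]=[N-:8].C/[CH:3]=[CH:1]/C1CCC1>>CC(=O)[C@@H:9]1[N:2]=[N:8][C@H:1](C2CCC2)[C@H:3]1C` before anything is computed? The forecaster reasoned at once that the acetyl group on C9 would pull electron density out of the diazo unit and make it less reactive. It reasoned that the alkene would then have to supply electrons. C3 carries a methyl group and C1 a cyclobutyl group. The forecaster judged both groups to be weak donors. The forecaster reasoned that the s-trans arrangement of the acetyl group would keep its conjugation intact. It expected no special stabilizing contact from that arrangement. From these points the forecaster inferred a figure for the barrier.

What of the new bonds? C9-C3 and N8-C1 close a five-membered ring. The forecaster reasoned that C9 would be the nucleophilic end of the diazo unit with the larger orbital coefficient. It thought the methyl-bearing C3 would reinforce this, and it expected C9-C3 to be clearly the shorter of the two at the transition state. It pictured both bonds still short of their final lengths and the alkene starting to pyramidalize. It concluded that the transition state would sit in the middle of the path.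

Now each of these has to be checked, one quantity at a time. The step drawn here, read from left to right, is a 1,3-dipolar cycloaddition of a diazo compound to an alkene. Partner A is `CC(=O)[CH:9]=[N+:2]=[N-:8]`, which bears N2, N8 and C9, and partner B is `C/[CH:3]=[CH:1]/C1CCC1`, which bears C1 and C3.

Is there one passage between the two sides, or a halt on the way? Along the path the bonds change in one stage. The saddle point carries a single imaginary frequency of 462i cm-1. Which atoms move in that mode? Of the stretching of the two forming bonds in the imaginary mode, C9-C3 makes up 61%, and of the stretching of the two forming bonds in the imaginary mode, N8-C1 makes up 39%.

How long are the new bonds at that point? The optimised structure has C9-C3 at 2.22 Å at the transition state. The forecast of 2.22 Å for C9-C3 was exactly right, which counts as a hit. Then the nitrogen end: the same structure has N8-C1 at 2.20 Å. The forecast of 2.45 Å for N8-C1 was 0.25 Å too long.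

How does one tell, from a geometry, where on the path it lies? Lengths give one scale, and the finished ring supplies its other mark. The closed ring has C9-C3 at 1.53 Å at the product end of the path and N8-C1 at 1.49 Å. A sceptic wants a second scale as well. The charges are IAO charges and the bond orders are of Wiberg's kind, in the IAO basis, at B3LYP-D3(BJ)/def2-SVP. The saddle point has C9-C3 with a bond order of 0.35 at the transition state and N8-C1 with a bond order of 0.34. The old framework shows C9-N2 with a bond order of 1.22, C3-C1 with a bond order of 1.51 and N2-N8 with a bond order of 2.25. Put on a common scale, C9-C3 stands at 36% of its change in bond order, and N8-C1 stands at 35% of its change in bond order. C9-C3 and N8-C1 are about equally far along at the transition state. On average the two forming bonds stand at 35% of their change in bond order at the transition state. The blind forecast that the transition state would be central does not hold: this is an early transition state.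

What does it cost to reach this geometry? What follows is electronic energy at ωB97M-V/def2-TZVP on geometries from B3LYP-D3(BJ)/def2-SVP in the gas phase, with each barrier counted from the separated molecules, wherever nothing else is named. The cost divides between the two partners. The electronic distortion energy of partner A at B3LYP-D3(BJ)/def2-SVP in the gas phase, 24.7 kcal/mol, is larger than that of partner B, 9.7 kcal/mol. Against that stands an electronic interaction energy of -18.6 kcal/mol between the two distorted partners at the transition state at B3LYP-D3(BJ)/def2-SVP in the gas phase. The 24.7 kcal/mol of electronic energy to distort partner A, the 9.7 kcal/mol of electronic energy to distort partner B and the electronic interaction energy of -18.6 kcal/mol between them add up to the barrier of 15.8 kcal/mol in electronic energy above the separated molecules at B3LYP-D3(BJ)/def2-SVP in the gas phase.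

Where does the path end? It ends at a reaction energy of -33.6 kcal/mol between the separate, relaxed molecules of the two sides, in electronic energy at ωB97M-V/def2-TZVP//B3LYP-D3(BJ)/def2-SVP in the gas phase.

Does a surrounding medium matter to the climb? At B3LYP-D3(BJ)/def2-SVP, in electronic energy, a conductor-like polarizable continuum model of acetonitrile in place of the gas phase raises the barrier, counted from the separated molecules, by 1.4 kcal/mol. At B3LYP-D3(BJ)/def2-SVP, in electronic energy, a conductor-like polarizable continuum model of toluene in place of the gas phase moves the barrier, counted from the separated molecules, by 0.8 kcal/mol: the two values count as about the same.

One question remains: how high is the climb, and how much does that height depend on the method? The barrier in electronic energy above the separated molecules in the gas phase, always with the saddle point and the minima on both sides as optimised at B3LYP-D3(BJ)/def2-SVP, comes to 15.8 kcal/mol at B3LYP-D3(BJ)/def2-SVP, 19.0 kcal/mol at B3LYP-D3(BJ)/def2-TZVP, 17.8 kcal/mol at M06-2X/6-31G(d), 22.0 kcal/mol at M06-2X/def2-TZVP and 19.9 kcal/mol at ωB97M-V/def2-TZVP. The blind forecast of 23.5 kcal/mol for the barrier in electronic energy above the separated molecules at ωB97M-V/def2-TZVP//B3LYP-D3(BJ)/def2-SVP in the gas phase was 3.6 kcal/mol too high.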